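`C[N:5]1[C:6](=[O:4])[C:9](=O)[C:8](Cl)=[C:3]1c1cccnc1`

Start with the five-membered ring as drawn. N5 carries a methyl group and is joined to C6 and C3. C6 is a carbonyl carbon with O4 on it, and its other neighbour, C9, is a second carbonyl carbon. C8 carries chlorine, and C3, doubly bonded to C8, carries a pyridine ring. The step as drawn is `C[N:5]1[C:6](=[O:4])[C:9](=O)[C:8](Cl)=[C:3]1c1cccnc1>>C/[N:5]=[C:3](\c1cccnc1)[C:8](Cl)=[C:9]=O.[C-:6]#[O+:4]`.

The step drawn here, read from left to right, is a loss of carbon monoxide from a pyrrole-2,3-dione to an imidoylketene.

What can the drawing alone settle? Two bonds break, N5-C6 and C6-C9, and both end at C6, which leaves with O4 as carbon monoxide. In the open chain, N5-C3 rises to a double bond, C9-C8 rises to a double bond, and C8-C3 drops to a single bond; in the carbon monoxide, C6-O4 rises to a triple bond.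

The drawing leaves two questions open. How high is the saddle point above the ring, and how much does that figure depend on the level of theory? A sceptic first asks where the structures came from: the saddle point and the minima on both sides were optimised at B3LYP-D3(BJ)/def2-SVP, and every other level here is a single point on those structures.

For the energies, unless something else is named, an energy here is an electronic energy at B3LYP-D3(BJ)/def2-SVP in the gas phase and a barrier is counted from the reactant at its lowest located minimum. The geometry's own level brings a 50.3 kcal/mol barrier at B3LYP-D3(BJ)/def2-SVP in the gas phase, in electronic energy, above the reactant at its lowest located minimum. The two ends of the step are separated by a 46.4 kcal/mol reaction energy at B3LYP-D3(BJ)/def2-SVP in the gas phase, in electronic energy, between the separate, relaxed molecules of the two sides.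

Does the figure depend on the basis set? A second basis set with the same functional brings a 45.3 kcal/mol barrier at B3LYP-D3(BJ)/def2-TZVP//B3LYP-D3(BJ)/def2-SVP in the gas phase, in electronic energy, above the reactant at its lowest located minimum. With B3LYP-D3(BJ)/def2-SVP as the reference, B3LYP-D3(BJ)/def2-TZVP//B3LYP-D3(BJ)/def2-SVP gives a barrier, counted from the reactant at its lowest located minimum, that is 5.0 kcal/mol lower, in electronic energy in the gas phase. For the two ends, the calculation on the same geometries yields a 37.9 kcal/mol reaction energy at B3LYP-D3(BJ)/def2-TZVP//B3LYP-D3(BJ)/def2-SVP in the gas phase, in electronic energy, between the separate, relaxed molecules of the two sides.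

What does a different functional say? Two basis sets are at hand for it, and the first brings a 47.5 kcal/mol barrier at M06-2X/6-311+G(d,p)//B3LYP-D3(BJ)/def2-SVP in the gas phase, in electronic energy, above the reactant at its lowest located minimum. With B3LYP-D3(BJ)/def2-SVP as the reference, M06-2X/6-311+G(d,p)//B3LYP-D3(BJ)/def2-SVP gives a barrier, counted from the reactant at its lowest located minimum, that is 2.8 kcal/mol lower, in electronic energy in the gas phase. The two ends of the step then stand at a 36.7 kcal/mol reaction energy at M06-2X/6-311+G(d,p)//B3LYP-D3(BJ)/def2-SVP in the gas phase, in electronic energy, between the separate, relaxed molecules of the two sides.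

Does the second basis set alter that answer? Here the calculation has a 48.0 kcal/mol barrier at M06-2X/def2-TZVP//B3LYP-D3(BJ)/def2-SVP in the gas phase, in electronic energy, above the reactant at its lowest located minimum. With B3LYP-D3(BJ)/def2-SVP as the reference, M06-2X/def2-TZVP//B3LYP-D3(BJ)/def2-SVP gives a barrier, counted from the reactant at its lowest located minimum, that is 2.3 kcal/mol lower, in electronic energy in the gas phase. Its figure for the two ends is a 36.5 kcal/mol reaction energy at M06-2X/def2-TZVP//B3LYP-D3(BJ)/def2-SVP in the gas phase, in electronic energy, between the separate, relaxed molecules of the two sides.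

One functional remains to be checked, and it yields a 54.1 kcal/mol barrier at PBE0-D3(BJ)/def2-TZVP//B3LYP-D3(BJ)/def2-SVP in the gas phase, in electronic energy, above the reactant at its lowest located minimum. Its figure for the two ends is a 48.0 kcal/mol reaction energy at PBE0-D3(BJ)/def2-TZVP//B3LYP-D3(BJ)/def2-SVP in the gas phase, in electronic energy, between the separate, relaxed molecules of the two sides. With B3LYP-D3(BJ)/def2-SVP as the reference, PBE0-D3(BJ)/def2-TZVP//B3LYP-D3(BJ)/def2-SVP gives a barrier, counted from the reactant at its lowest located minimum, that is 3.8 kcal/mol higher, in electronic energy in the gas phase.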